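`c1ccc([N+:4](=[CH2:3])[O-:7])cc1.O=C1OC[CH:5]=[CH:9]1>>O=C1OC[C@H:5]2[O:7][N:4](c3ccccc3)[CH2:3][C@@H:9]12`

`CC[N+:4](=[CH2:3])[O-:7].O=C1OC[CH:5]=[CH:9]1>>CC[N:4]1[CH2:3][C@@H:9]2C(=O)OC[C@@H:5]2[O:7]1`

One class holds both reactions shown: taken from left to right as drawn, either one is a 1,3-dipolar cycloaddition of a nitrone to an alkene.

Notes to self: the single change between the two drawings is the group on N4, a phenyl ring in the phenyl member and an ethyl group in the ethyl member.

Left-hand side, in both members: two separate molecules. One is the nitrone, a chain of C3, N4 and O7, with a methylene end at C3, a double bond C3-N4, a formal plus charge on N4 and a formal minus charge on O7. The other is the alkene, a five-membered lactone ring with the double bond C9-C5; C9 is bonded to the carbonyl carbon and C5 to the ring's methylene carbon.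

Right-hand side: one molecule with two fused five-membered rings. Two bonds form, C3-C9 and O7-C5. C3-N4 drops to a single bond, and so does C9-C5. The formal charges on N4 and O7 are gone. The new ring runs C5, O7, N4, C3, C9, and it shares the bond between C5 and C9 with the lactone ring.

Where the group stands: on the left, it is bonded directly to N4, an atom whose bond to C3 changes. On the right, it is on N4 again, now a ring atom between O7 and C3, which puts it next to the two atoms carrying the new bonds at that end, C3 and O7. C9 and C5 are further off, on both sides.

Right-hand side less left-hand side, taken between the separate, relaxed molecules of the two sides: that is either member's reaction energy; lower means more negative or less positive, and a lower member is named only where the two differ by more than 1.0 kcal/mol; at neither level is a structure relaxed again: reactants and products stand as optimised at B3LYP-D3(BJ)/def2-SVP; the four reaction energies are electronic energies, computed for the gas phase.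

Taken at M06-2X/def2-TZVP, the reaction energy is -35.6 kcal/mol in the phenyl member's case and -32.9 kcal/mol in the ethyl member's: a difference of 2.7 kcal/mol, and the phenyl member lies lower.

The reaction energies at ωB97M-V/def2-TZVP are -37.2 kcal/mol (the phenyl member) and -34.7 kcal/mol (the ethyl member); the phenyl member's reaction energy is the lower of the two, by 2.5 kcal/mol.

The difference, the ethyl member's reaction energy less the phenyl member's, is itself a reaction energy: that of a formal exchange, the ethyl member's reaction run forwards and the phenyl member's run backwards.

On going from M06-2X/def2-TZVP to ωB97M-V/def2-TZVP the reaction energy of the phenyl member shifts by -1.6 kcal/mol, the one of the ethyl member by -1.8 kcal/mol; the difference between the two changes by 0.2 kcal/mol, from +2.7 kcal/mol to +2.5 kcal/mol.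

For this class the count runs over 278 pairs, which draw on 342 reactions: by size, reaction energies shift by 1.5 kcal/mol in the median and differences change by 0.4 kcal/mol; eight in ten differences change by no more than 0.6 kcal/mol; 182 pairs can be ranked at M06-2X/def2-TZVP, and at ωB97M-V/def2-TZVP the ranking is unchanged in 168, reversed in none and lost, as too close, in 14; this pair is part of that count.

On a further pair from this class, the difference at M06-2X/def2-TZVP serves as the estimate at ωB97M-V/def2-TZVP, to within 0.6 kcal/mol eight times out of ten; of the 182 ranked pairs the ranking survives in 168; for a single reaction energy the median shift is 1.5 kcal/mol, two times the difference's 0.4 kcal/mol or more; the counts compare one setting with the other and give no verdict on either level.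

The rule, applied to this pair, misses by 0.2 kcal/mol, within the 0.6 kcal/mol allowed; the ranking is the same both times: the phenyl member lies lower at M06-2X/def2-TZVP and at ωB97M-V/def2-TZVP.

How often such an estimate holds was counted on some computed cases of the class; for further cases it may hold less often.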